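`CCC[NH2+:3][BH3-:1].C[C:4](CF)=[O:5]`

Student: Which bonds change when this amine borane meets this carbonyl compound, and between which atoms?

Tutor: A propyl chain sits on N3, while a methyl group and a fluoromethyl group sit on C4, as drawn in `CCC[NH2+:3][BH3-:1].C[C:4](CF)=[O:5]>>CCC[NH:3][BH2:1].C[C@H:4](CF)[OH:5]`. As drawn, from left to right, this step is a transfer of two hydrogens from an amine borane to a carbonyl group. Besides the propyl chain, N3 carries B1, H3 and one further hydrogen, and the drawing gives it a formal plus charge. B1 carries H1 and two further hydrogens, and it has a formal minus charge. In the other molecule, C4 is double-bonded to O5. H1 passes from B1 to C4: B1-H1 breaks and H1-C4 forms. H3 passes from N3 to O5: H3-N3 breaks and H3-O5 forms. C4-O5 drops to a single bond, and O5 ends up in a hydroxyl group. C4 now bears four different groups (the former H1, the hydroxyl group, the methyl group and the fluoromethyl group) and is drawn with a defined configuration. In the product from the amine borane, neither N3 nor B1 bears a formal charge. The zero of every barrier is the separated molecules; every barrier here is an electronic energy at B3LYP-D3(BJ)/def2-SVP; the geometries are those optimised in the gas phase, and a solvent model enters by single-point energies on them. In a conductor-like polarizable continuum model of acetonitrile this step's barrier is 8.1 kcal/mol; in the SMD (solvation model based on density) continuum model of acetonitrile it is 10.0 kcal/mol: the change of model shifts the barrier by +1.9 kcal/mol. Looking at all 292 counted steps of this class, the barrier shifts by a median of +1.4 kcal/mol, in eight of ten steps by +1.1 kcal/mol to +1.6 kcal/mol; this step, itself counted, lies above that span. Where a further step of this class comes in, the barrier in the conductor-like model of acetonitrile plus 1.4 kcal/mol serves as the estimate of the one in the SMD model of acetonitrile, in most cases within 0.3 kcal/mol (so far does the span reach from its median); the margin speaks of the shift alone and leaves open whether either model is right. With this step's own numbers the rule reads 8.1 kcal/mol plus 1.4 kcal/mol, or 9.5 kcal/mol; the calculation in the SMD model of acetonitrile gives 10.0 kcal/mol; the two lie 0.5 kcal/mol apart, outside the margin; had nothing been added, 1.9 kcal/mol would lie between the two.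

How often such an estimate holds was counted on some computed cases of the class; for further cases it may hold less often.

For steps of this kind the more reliable ωB97M-V/def2-TZVP puts the gas-phase barrier about 6 kcal/mol higher than B3LYP-D3(BJ)/def2-SVP does.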